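Look at the groups around the reacting atoms in this reaction, `C#[C:2][N:4](N)[C:8](C)=[O:9]>>C#[C:2][O:9]/[C:8](C)=[N:4]/N`: an ethynyl group, an amino group and an acetyl group all sit on one nitrogen, N4. A carbon-oxygen bond forms, a carbon-nitrogen bond breaks, a carbon-nitrogen single bond becomes a double bond and a carbon-oxygen double bond becomes a single bond: this pattern the step shares with the other members of its class, steps that start from one molecule, all from two public data sets, all recomputed at one level. In the steps of one class the same bonds change and the same ones share an atom; the members have at most 10 non-hydrogen atoms.

What molecule do you start from? It is an amide, and you can read its atoms off one by one. How many neighbours does N4 have? Three: C2, C8 and the amino nitrogen, which carries two hydrogens, so N4 itself bears no hydrogen. And C2? It is the inner carbon of the ethynyl group, joined by a triple bond to a terminal carbon with one hydrogen. C8 is the carbonyl carbon, bearing a methyl group and double-bonded to O9. You find no formal charge on either side of the arrow.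

Which atoms react? Four of them: C2, N4, C8 and O9, and at the saddle point they form a ring of four atoms. Now take the bonds. C2-O9 forms and N4-C2 breaks. N4-C8 rises to a double bond, and C8-O9 drops to a single bond. What is new in the product, `C#[C:2][O:9]/[C:8](C)=[N:4]/N`? It carries the ethynyl group on O9, and N4 bears the amino group and the new double bond to C8.

The two barriers told here count from the minimum at the reactant end of the path; in this class one molecule passes through the saddle point; all at B3LYP-D3(BJ)/def2-SVP, geometries and harmonic frequencies too, as an ideal gas at 298.15 K and 1 atm. To the electronic barrier are added the changes in zero-point energy and thermal enthalpy and the entropy term, which is minus the temperature times the change in entropy. This step's barrier is 60.3 kcal/mol in electronic energy and 58.9 kcal/mol in free energy: a correction of -1.4 kcal/mol. 111 steps counted for the class: a median correction of -2.3 kcal/mol, four in five between -3.1 kcal/mol and -1.1 kcal/mol; this step's correction lies inside that range. To estimate a further step of this class, take 2.3 kcal/mol off its electronic barrier and expect to be within 1.2 kcal/mol, as for at least four in five counted steps. The rule's answer for this step is 58.0 kcal/mol, the calculated barrier 58.9 kcal/mol; they part by 0.9 kcal/mol: inside the margin.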